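`FC(F)(F)c1ccc(-c2cc[c:8]([N:5]=[N+:4]=[N-:7])[n:9]c2)cc1`

N9-N7 is the bond I have to make, and I write the step out to see it: `FC(F)(F)c1ccc(-c2cc[c:8]([N:5]=[N+:4]=[N-:7])[n:9]c2)cc1>>FC(F)(F)c1ccc(-c2cc[c:8]3[n:5][n:4][n:7][n:9]3c2)cc1`. I read the left side. C8 stands in a six-membered ring, right next to the ring nitrogen N9. C8 carries a chain of three nitrogens, N5, N4 and N7, with N7 at the free end. N4 has the formal plus charge and N7 the formal minus. So the new bond runs from the end of the chain to N9. No bond has to be broken: I go through the drawn right side, and every old connection is still there. I want numbers on these bonds as well as drawings. By bond order is meant the Wiberg bond order in the IAO basis. C8-N5 and N4-N7 are the other two bonds in play. Both stay in place as connections, and their bond orders are what changes.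

Now the right side. The drawn product has a five-membered ring of four nitrogens and one carbon, fused to the six-membered ring. The formal charges are gone. The benzene ring with its trifluoromethyl group stands unchanged on both sides of the arrow. I have the atoms straight, and I can name the step.

The step drawn here, read from left to right, is an azide-tetrazole ring closure.

I set down what I still have to find out. How many stages does the path have? Where along it does the transition state lie? How high is the top? How far apart are N7 and N9 up there, and what bond order joins them?

I take the stages to begin with. The path has a single stage. Energies come in next, and I fix how I count them. Unless something else is named, an energy here is an electronic energy at B3LYP-D3(BJ)/def2-SVP in the gas phase, and a barrier is counted from the minimum at the reactant end of the path. I start from the reactant end and keep my eyes on one pair of atoms, N7 and N9, the pair that ends up bonded. At 4% of the stretch of the path in which the bonds change the electronic energy at B3LYP-D3(BJ)/def2-SVP in the gas phase is 15.0 kcal/mol above the minimum at the reactant end of the path, with N9-N7 at 2.42 Å (bond order 0.10).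

Next I go to the top of the climb. Where does it lie? The transition state lies at 48% of the stretch of the path in which the bonds change. I place it on the scale of bond changes. Judged by how far the bond changes have come, the transition state is early. I look at the same pair of atoms at the top. At 48% of the stretch of the path in which the bonds change the electronic energy at B3LYP-D3(BJ)/def2-SVP in the gas phase is 20.9 kcal/mol above the minimum at the reactant end of the path, with N9-N7 at 1.97 Å (bond order 0.46).

That is the highest point, and I write the climb down as a barrier. The calculation gives a barrier in electronic energy above the minimum at the reactant end of the path at B3LYP-D3(BJ)/def2-SVP in the gas phase that comes to 20.9 kcal/mol. Right beside it I set a barrier in electronic energy above the minimum at the reactant end of the path at ωB97M-V/def2-TZVP//B3LYP-D3(BJ)/def2-SVP in the gas phase that comes to 20.4 kcal/mol.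

I commit to those figures and move on past the top. I check the gap between N7 and N9 once more. At 75% of the stretch of the path in which the bonds change the electronic energy at B3LYP-D3(BJ)/def2-SVP in the gas phase is 16.8 kcal/mol above the minimum at the reactant end of the path, with N9-N7 at 1.69 Å (bond order 0.80). At 75% of that stretch the path is not yet at its end: the energy there lies 14.6 kcal/mol above the minimum at the product end of the path. The step carries a 2.2 kcal/mol reaction energy in electronic energy between the minima at the two ends of the path at B3LYP-D3(BJ)/def2-SVP in the gas phase. B3LYP-D3(BJ)/def2-SVP puts this step's reaction energy too high: on the same geometries ωB97M-V/def2-TZVP gives -3.7 kcal/mol. In electronic energy the step is therefore downhill, not uphill.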